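`C=CC[N+:2](=[CH2:4])[O-:1].C1CC1[CH:9]=[CH2:3]>>C=CC[N:2]1[CH2:4][CH2:3][C@H:9](C2CC2)[O:1]1`

`C=CC[N+:2](=[CH2:4])[O-:1].C[Se][CH:9]=[CH2:3]>>C=CC[N:2]1[CH2:4][CH2:3][C@H:9]([Se]C)[O:1]1`

Read from left to right, both reactions drawn here are of one class: each is a 1,3-dipolar cycloaddition of a nitrone to an alkene.

Both the cyclopropyl member and the methylseleno member start from the same nitrone: N2 bears the positive charge and an allyl group, O1 bears the negative charge, and C4 is a methylene carbon double-bonded to N2. The partner in each is a terminal alkene, with a methylene end C3 double-bonded to C9, and C9 carrying one hydrogen and the varied group. The same two new bonds form in both reactions: C4-C3 joins the two methylene ends, and O1-C9 joins the nitrone oxygen to the substituted alkene carbon. As drawn, C4-N2 drops to a single bond, and so does C3-C9. The allyl double bond is drawn alike on both sides of the arrow. The one change is the group on C9: in the cyclopropyl member, C9 is bonded to a carbon of a three-membered ring; in the methylseleno member, to a selenium atom bearing a methyl group. That group sits directly on an atom that takes a new bond. Each product is a saturated five-membered ring of N2, C4, C3, C9 and O1, with the allyl group on N2 and the varied group on C9.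

The level and the medium stay the same throughout: B3LYP-D3(BJ)/def2-SVP, in the gas phase; the two barriers have one kind of zero: the separated molecules; one set of geometries, from B3LYP-D3(BJ)/def2-SVP, serves both kinds of energy, and the harmonic frequencies come from there too; no lower barrier is named where the two lie within 1.0 kcal/mol; the free energies are for 298.15 K, each molecule taken as an ideal gas at 1 atm; two freely moving molecules have become one body at the saddle point, which trades translation and rotation for vibration, and the free energy counts this trade where the electronic energy does not.

For the cyclopropyl member the barrier in electronic energy is 6.4 kcal/mol, for the methylseleno member it is 4.8 kcal/mol: the methylseleno member has the lower one, by 1.6 kcal/mol.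

In free energy the calculation gives 20.2 kcal/mol for the cyclopropyl member and 18.7 kcal/mol for the methylseleno member; between the two lies a gap of 1.5 kcal/mol, the methylseleno member being the lower.

With the change of the kind of energy the cyclopropyl member's barrier moves by +13.8 kcal/mol and the methylseleno member's by +13.9 kcal/mol; the gap between the two, counted as the methylseleno member's barrier less the cyclopropyl member's, changes from -1.6 kcal/mol to -1.5 kcal/mol, by 0.1 kcal/mol.

Across 161 counted pairs of 208 reactions in this class, a gap moves by 0.5 kcal/mol in the median where a barrier moves by 14.5 kcal/mol (sizes alone), and by 0.8 kcal/mol or less in eight pairs of ten; counted over the 97 pairs whose gap is called in electronic energy: the same order in free energy in 80, the other order in none, too close to call in 17; the count holds this pair too.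

For a further pair of this class, the gap in free energy is estimated as the gap in electronic energy, plus or minus 0.8 kcal/mol in eight cases of ten; the barriers themselves move at least twice as far: 14.5 kcal/mol in the median against 0.5 kcal/mol; what is counted is how the change of the kind of energy carries through a pair, not the error of the harmonic treatment.

For this pair the gap's move is 0.1 kcal/mol: within the 0.8 kcal/mol of eight in ten; and the order stands: the lower barrier is the methylseleno member's in electronic energy and in free energy.

How often such an estimate holds was counted on some computed cases of the class; for further cases it may hold less often.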